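`CC(C)(C)O/[C:4]([CH:9]=[CH2:3])=[CH:11]/[CH:6]=[CH:7]\[CH3:10]>>CC(C)(C)O[C:4](=[CH:9]/[CH3:3])/[CH:11]=[CH:6]\[CH:7]=[CH2:10]`

`Fc1cc(F)cc(/[C:4]([CH:9]=[CH2:3])=[CH:11]/[CH:6]=[CH:7]\[CH3:10])c1>>Fc1cc(F)cc([C:4](=[CH:9]/[CH3:3])/[CH:11]=[CH:6]\[CH:7]=[CH2:10])c1`

As drawn, from left to right, either reaction is a [1,7]-sigmatropic hydrogen shift.

The tert-butoxy member and the 3,5-difluorophenyl member share one carbon skeleton: an open chain of seven carbon atoms, running C3, C9, C4, C11, C6, C7, C10, with three conjugated double bonds, C9-C3, C11-C4 and C7-C6, as drawn. C3 is a methylene end, and C10 is a methyl end that carries the migrating hydrogen, H10. In both reactions H10 passes from one end of the chain to the other: the H10-C10 bond breaks and the H10-C3 bond forms, in the same step. C9-C3, C11-C4 and C7-C6 each drop to a single bond, and C4-C9, C6-C11 and C10-C7 each rise to a double bond. The one change between the two molecules is the group on C4. In the tert-butoxy member C4 carries a tert-butoxy group, bound through its oxygen atom; in the 3,5-difluorophenyl member it carries a benzene ring with fluorine atoms on both meta positions. C4 holds neither bond to H10: it stands next to C9, which is bonded to C3, with two bonds between C4 and C3 and four between C4 and C10. Each product is again an open triene, now with a methyl end at C3 and a methylene end at C10, and with the group still on C4.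

A gap is called only where it is larger than 1.0 kcal/mol; the kind of energy and the level stay the same throughout: electronic energy, at B3LYP-D3(BJ)/def2-SVP; each structure is the one optimised in the gas phase, and the solvent model is laid on it by a single point; the two barriers have one kind of zero: the reactant at its lowest located minimum.

In the gas phase the calculation gives 22.9 kcal/mol for the tert-butoxy member and 21.7 kcal/mol for the 3,5-difluorophenyl member: the 3,5-difluorophenyl member has the lower one, by 1.2 kcal/mol.

The tert-butoxy member comes to a barrier of 23.4 kcal/mol in a conductor-like polarizable continuum model of acetonitrile, the 3,5-difluorophenyl member to one of 22.1 kcal/mol: the two lie 1.3 kcal/mol apart, and the 3,5-difluorophenyl member has the lower barrier.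

From the gas phase to the conductor-like model of acetonitrile the tert-butoxy member's barrier moves by +0.5 kcal/mol and the 3,5-difluorophenyl member's by +0.4 kcal/mol; with its sign, as the 3,5-difluorophenyl member's barrier less the tert-butoxy member's, the gap reads -1.2 kcal/mol and then -1.3 kcal/mol: a move of 0.1 kcal/mol.

With 164 pairs of 66 reactions of this class counted, barriers move by 0.5 kcal/mol in the median, gaps by 0.1 kcal/mol, each taken without its sign; in eight of ten pairs the gap moves by 0.5 kcal/mol at most; 102 of the pairs have a gap that is called in the gas phase: in the conductor-like model of acetonitrile the order is kept in 95 of these, turned round in none and too close to call in 7; this pair is one of those counted.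

For a further pair of this class, the gap in the conductor-like model of acetonitrile is usually found within 0.5 kcal/mol of the gap in the gas phase; a barrier by itself moves by 0.5 kcal/mol in the median, at least twice as far as a gap (0.1 kcal/mol); what is counted is how the change of medium carries through a pair, not the error of the continuum model.

Here the gap moves by 0.1 kcal/mol and so lies within the 0.5 kcal/mol that eight of ten keep; and the order stands: the lower barrier is the 3,5-difluorophenyl member's in the gas phase and in the conductor-like model of acetonitrile.

How often such an estimate holds was counted on some computed cases of the class; for further cases it may hold less often.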